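`C1CO[B:3]([CH2:4][C:7]#[CH:5])O1.CCC[CH:8]=[O:9]`

Six atoms make up the ring in which the bonds change: B3, C4, C7, C5, C8 and O9. Nobody should take that ring on trust. The drawing itself: `C1CO[B:3]([CH2:4][C:7]#[CH:5])O1.CCC[CH:8]=[O:9]>>CCC[C@H:8]([CH:5]=[C:7]=[CH2:4])[O:9][B:3]1OCCO1`.

The step drawn here, read from left to right, is a propargylboration of an aldehyde, in which the far end of the triple bond takes the carbonyl carbon over a ring of six.

Check it atom by atom. On the left, B3 belongs to a five-membered ring with two oxygens and a two-carbon bridge, and it also carries the methylene carbon C4. C4 is joined to C7, and C7 is triple-bonded to C5, which bears a hydrogen. The other partner is an aldehyde: C8 carries a propyl chain and a hydrogen and is double-bonded to O9. On the right, O9 is bonded to both B3 and C8, C8 is bonded to C5, and C5, C7 and C4 stand in a row joined by two double bonds.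

Now the bonds, one at a time. C5-C8 forms, B3-O9 forms and C4-B3 breaks: two bonds form and one breaks. Around them, C7-C4 rises to a double bond and O9-C8 drops to a single bond, while C5-C7 is drawn triple on the left and double on the right.

Before any figure is believed, its terms must be plain: the level is B3LYP-D3(BJ)/def2-SVP in the gas phase, the energies are given in electronic energy and a barrier is counted from the complex of the two partners, unless something else is named. For the bonds, by bond order is meant the Wiberg bond order in the IAO basis.

Start with the atoms that must meet, C5 with C8 and B3 with O9. What separates them at the first point worth checking? At 1% of the stretch of the path in which the bonds change, the electronic energy at B3LYP-D3(BJ)/def2-SVP in the gas phase is 2.3 kcal/mol above the complex of the two partners, with C5-C8 at 3.14 Å (bond order 0.01), B3-O9 at 2.14 Å (0.19), C4-B3 at 1.59 Å (0.91).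

Now the transition state. Where on the stretch does it lie? 62% of the stretch of the path in which the bonds change lies before the transition state. Is it early or late? Early or late is judged here by the bond orders: on average the three forming and breaking bonds have come 42% of their way at the transition state (early under 40%, late over 60%), which makes it central; the place on the way, in per cent of the stretch, is a second measure. How high does it stand? In the calculation, the climb comes out as a 10.3 kcal/mol barrier in electronic energy above the complex of the two partners at B3LYP-D3(BJ)/def2-SVP in the gas phase. Beside it, the calculation gives a 12.7 kcal/mol barrier in electronic energy above the complex of the two partners at ωB97M-V/def2-TZVP//B3LYP-D3(BJ)/def2-SVP in the gas phase.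

Which new bond has come further there, B3-O9 or C5-C8? At the transition state, B3-O9 is further along than C5-C8. And at B3 itself, does the old bond keep pace with the new one? At the transition state, C4-B3 is less advanced than B3-O9.

Do B3-O9 and C4-B3 change together or one after the other? Along the path B3-O9 changes before C4-B3. Where exactly does each reach its midpoint? B3-O9 is half changed at 46% of the stretch of the path in which the bonds change, and C4-B3 is half changed at 72% of that stretch. And C5-C8? C5-C8 is half changed at 69% of that stretch. The path has a single stage.

Back to C5 and C8. What distance do they keep at the next point worth checking? At 76% of the stretch of the path in which the bonds change, the electronic energy at B3LYP-D3(BJ)/def2-SVP in the gas phase is 3.3 kcal/mol above the complex of the two partners, with C5-C8 at 1.85 Å (bond order 0.67), B3-O9 at 1.44 Å (0.90), C4-B3 at 1.92 Å (0.40).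

The point at 76% of that stretch is not the path's end: its energy stands 38.5 kcal/mol above the minimum at the product end of the path. The calculation finds a reaction energy of -35.2 kcal/mol in electronic energy between the minima at the two ends of the path at B3LYP-D3(BJ)/def2-SVP in the gas phase.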